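`FC(F)(F)[C:5]#[N+:1][O-:2].CO/[CH:9]=[CH:4]/C#N`

Five atoms make up the ring where the bonds change: C5, N1 and O2 from one molecule, C9 and C4 from the other. The three-atom partner is trifluoroacetonitrile oxide, `FC(F)(F)[C:5]#[N+:1][O-:2]`. N1 carries a formal plus charge, O2 a formal minus charge, and the one group on C5 is trifluoromethyl. The two-carbon partner is the alkene `CO/[CH:9]=[CH:4]/C#N`. C9 holds a methoxy group and one hydrogen, C4 holds a cyano group and one hydrogen, and the methoxy and cyano groups are drawn trans across the double bond.

Now what happens at these atoms. Two bonds form: C5-C9 joins the trifluoromethyl-bearing carbon to the methoxy-bearing carbon, and O2-C4 joins the oxide oxygen to the cyano-bearing carbon. In the same step, C5-N1 drops from a triple to a double bond and C9-C4 drops to a single bond. N1 and O2 stay joined, so the chain closes up into a ring, and the formal charges are gone from the drawn product.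

The product is `CO[C@@H:9]1[C:5](C(F)(F)F)=[N:1][O:2][C@H:4]1C#N`, a dihydroisoxazole. Going round its five-membered ring: O2, N1, C5, C9, C4, and back to O2. The ring holds one oxygen and one nitrogen, side by side. The trifluoromethyl group stays on C5, which is now a ring carbon between N1 and C9. The methoxy group stays on C9, the ring carbon between C5 and C4. The cyano group stays on C4, which is bonded to the ring oxygen. C9 and C4 each keep their hydrogen, and both are stereocentres as drawn. Nothing inside the methoxy, cyano or trifluoromethyl groups changes.

As drawn, this reaction is a 1,3-dipolar cycloaddition of a nitrile oxide to an alkene; a card of that class is counted over 33 such reactions that we have computed ourselves, each with a path that joins its two ends; all of them pair a nitrile oxide with an (E)-1,2-disubstituted alkene, and vary in the group on the nitrile oxide's carbon and in the (E) group on the beta carbon of the unsaturated nitrile. A barrier counts from the separated molecules; all energies are electronic, at ωB97M-V/def2-TZVP//B3LYP-D3(BJ)/def2-SVP in the gas phase. The card's barriers have a median of 14.0 kcal/mol; eight of ten lie between 10.8 kcal/mol and 21.3 kcal/mol. Tried on its own members, each left out in turn, the median of the others misses the calculated barrier by 4.5 kcal/mol on the mean; 9% of these estimates lie within two kcal/mol. Left out in its turn, this reaction is given 14.0 kcal/mol. The barrier from the calculation itself is 18.2 kcal/mol. Among the card's barriers this one lies inside the span that holds eight of ten. The estimate came out 4.2 kcal/mol too low, a miss about as large as the card's mean error of 4.5 kcal/mol. At the saddle point, for C5-C9 the card's middle eight tenths run from 2.04 Å to 2.20 Å, the card's estimate is 2.14 Å, the calculated length 2.06 Å; for O2-C4 the card's middle eight tenths run from 2.25 Å to 2.45 Å, the card's estimate is 2.31 Å, the calculated length 2.39 Å. The saddle point is early, judged by how far the bond changes have come.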